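The first thing the forecaster thought of on seeing the structures was a weak and polarised sulfur-nitrogen bond. The step as drawn is `C[S@:7]([CH2:2][CH:6]=[CH2:5])=[N:8]S(=O)(=O)c1ccccc1Cl>>C[S:7][N:8](S(=O)(=O)c1ccccc1Cl)[CH2:5][CH:6]=[CH2:2]`. As drawn, from left to right, this step is a [2,3] rearrangement of an allyl sulfilimine to an N-allyl sulfenamide. In the reactant, S7 carries a methyl group, N8 and the allyl chain, which is bound through its methylene end C2. N8 carries the sulfonyl group, and the aryl ring of that group has a chlorine on the carbon next to the sulfonyl attachment. In the product the chain is bound to N8 through its other end, C5, while S7 keeps the methyl group and its bond to N8. The bond C5-N8 forms and C2-S7 breaks. C5-C6 and S7-N8 drop to single bonds and C6-C2 rises to a double bond.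

The forecaster reasoned, mistakenly, that an ordinary carbon-nitrogen single bond would take the place of the weak sulfur-nitrogen bond, which in fact stays as a single bond while the carbon-sulfur bond C2-S7 breaks. It reasoned that a carbon-carbon double bond would be conserved in the change. The forecaster concluded that the step should be strongly exothermic. From that driving force it inferred that the transition state should come early and look like the reactant. The forecaster expected the carbon-sulfur bond to be stretched only moderately at that point. The forecaster expected the new carbon-nitrogen contact to be still long. The forecaster reasoned that the arylsulfonyl group should spread out the negative charge on nitrogen, and that the nitrogen should still be a competent nucleophile toward the alkene end. The forecaster judged the barrier from that stabilised unit and from the charge-neutral character of the shift.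

Take the bond that breaks. The optimised structures give a C2-S7 distance of 1.89 Å at the reactant end of the path and a C2-S7 distance of 2.40 Å at the transition state. The forecast of 2.30 Å for C2-S7 is 0.10 Å shorter than the calculated value and counts as a hit. The new bond comes up next, and the path carries it from a C5-N8 distance of 2.37 Å to a C5-N8 distance of 1.47 Å at the product end of the path. The blind forecast of 2.15 Å for C5-N8 at the transition state is 0.22 Å shorter than the calculated value.

How far each bond has come is the next question, and for it by bond order is meant the Wiberg bond order in the IAO basis, by charge the IAO charge, at B3LYP-D3(BJ)/def2-SVP. The calculation assigns a bond order of 0.24 for C5-N8 at the transition state and a bond order of 0.40 for C2-S7. The allyl chain has a bond order of 1.41 for C6-C2 and a bond order of 1.57 for C5-C6. C5-N8 has made 25% of its change in bond order, and C2-S7 has made 51% of its change in bond order. The two forming and breaking bonds have made 38% of their change in bond order on average, and the blind forecast that the transition state would be early holds: the saddle point is early. Along the path C2-S7 changes before C5-N8, and the path runs in one stage.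

The atoms at the reacting bonds carry charges that can be compared along the path. On sulfur the calculation has a charge of 0.88 e on S7 at the reactant end of the path and a charge of 0.58 e on S7 at the transition state. Nitrogen has a charge of -0.96 e on N8 at the reactant end of the path and a charge of -0.82 e on N8 at the transition state. At the methylene end of the chain the values are a charge of -0.36 e on C2 at the reactant end of the path and a charge of -0.27 e on C2 at the transition state.

The energy of the step remains to be told. Here the level is ωB97M-V/def2-TZVP//B3LYP-D3(BJ)/def2-SVP in the gas phase, energies are told in electronic energy and a barrier is measured from the minimum at the reactant end of the path, save where something else is named. The whole step comes to a -22.0 kcal/mol reaction energy in electronic energy between the minima at the two ends of the path at ωB97M-V/def2-TZVP//B3LYP-D3(BJ)/def2-SVP in the gas phase. The surrounding medium is a separate question. At B3LYP-D3(BJ)/def2-SVP, in electronic energy, a conductor-like polarizable continuum model of acetonitrile in place of the gas phase raises the barrier, counted from the reactant at its lowest located minimum, by 3.5 kcal/mol. Likewise, at B3LYP-D3(BJ)/def2-SVP, in electronic energy, a conductor-like polarizable continuum model of toluene in place of the gas phase raises the barrier, counted from the reactant at its lowest located minimum, by 1.9 kcal/mol. Level after level on the same structures (the saddle point and the minima on both sides, from B3LYP-D3(BJ)/def2-SVP), the barrier in electronic energy above the minimum at the reactant end of the path in the gas phase reads 9.1 kcal/mol at B3LYP-D3(BJ)/def2-SVP, 14.8 kcal/mol at M06-2X/6-311+G(d,p), 12.2 kcal/mol at PBE0-D3(BJ)/def2-SVP, 15.7 kcal/mol at ωB97X-D/6-311+G(d,p) and 18.9 kcal/mol at ωB97M-V/def2-TZVP. The blind forecast of 21.0 kcal/mol for the barrier in electronic energy above the minimum at the reactant end of the path at ωB97M-V/def2-TZVP//B3LYP-D3(BJ)/def2-SVP in the gas phase lies 2.1 kcal/mol over the calculated value.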